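`C=C/[CH:3]=[N+:4](/C)[O-:7].O=C/[CH:5]=[CH:2]/C(F)(F)F>>C=C[C@@H:3]1[N:4](C)[O:7][C@@H:5](C=O)[C@@H:2]1C(F)(F)F`

`CC/[CH:3]=[N+:4](/C)[O-:7].O=C/[CH:5]=[CH:2]/C(F)(F)F>>CC[C@H:3]1[N:4](C)[O:7][C@H:5](C=O)[C@H:2]1C(F)(F)F`

The pair shown is made of two reactions of a single class: each time, from left to right as drawn, a 1,3-dipolar cycloaddition of a nitrone to an alkene.

One group differs between the two reactions: the vinyl member carries a vinyl group on C3 of its nitrone, and the ethyl member carries an ethyl group on that carbon. The left-hand side of each reaction holds two molecules. One is the nitrone, in which C3 is doubly bonded to N4, N4 carries a methyl group and a formal positive charge, and O7, bonded to N4, carries a formal negative charge. The other is an alkene common to the two members: C5 is doubly bonded to C2, with a formyl group on C5 and a trifluoromethyl group on C2. The right-hand side holds one molecule with no formal charges and a five-membered ring made of C3, N4, O7, C5 and C2. Two bonds form: C3-C2 and O7-C5. C3-N4 drops to a single bond. C2-C5 drops to a single bond. The changed group stands on C3 on each side of the arrow, directly on an atom whose bonds change. On the right-hand side that carbon is a ring atom, and the group stands outside the ring.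

Either member's reaction energy is a difference between the separate, relaxed molecules of the two sides: right-hand side less left-hand side; reaction energies are ranked with their signs, the more negative being the lower, and not ranked at 1.0 kcal/mol or less apart; gas phase and electronic energy are common to the four reaction energies; at neither level is a structure relaxed again: reactants and products stand as optimised at B3LYP-D3(BJ)/def2-SVP.

The vinyl member's reaction energy at M06-2X/def2-TZVP amounts to -25.5 kcal/mol, the ethyl member's to -30.4 kcal/mol: a difference of 4.9 kcal/mol, and the ethyl member lies lower.

Taken at ωB97M-V/def2-TZVP, the reaction energy is -27.6 kcal/mol in the vinyl member's case and -32.1 kcal/mol in the ethyl member's: a difference of 4.5 kcal/mol, and the ethyl member lies lower.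

The difference, the ethyl member's reaction energy less the vinyl member's, is itself a reaction energy: that of a formal exchange, the ethyl member's reaction run forwards and the vinyl member's run backwards.

As the level changes, the vinyl member's reaction energy shifts by -2.1 kcal/mol, the ethyl member's by -1.7 kcal/mol; the difference reads -4.9 kcal/mol at M06-2X/def2-TZVP and -4.5 kcal/mol at ωB97M-V/def2-TZVP and so changes by 0.4 kcal/mol.

The count for this class covers 534 pairs built from 643 reactions: by size, reaction energies shift by 1.7 kcal/mol in the median and differences change by 0.3 kcal/mol; eight in ten differences change by no more than 0.6 kcal/mol; for the 381 pairs that can be ranked at M06-2X/def2-TZVP, the ranking at ωB97M-V/def2-TZVP is the same in 357, reversed in none and too close to call in 24; this pair is one of the pairs counted for the class.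

On a further pair from this class, no correction is applied: the difference at M06-2X/def2-TZVP is taken over at ωB97M-V/def2-TZVP, and eight times out of ten that misses by 0.6 kcal/mol or less; of the 381 ranked pairs the ranking survives in 357; one reaction energy alone shifts by 1.7 kcal/mol in the median, at least double the 0.3 kcal/mol of a difference; the counts compare one setting with the other and give no verdict on either level.

In this pair the difference changes by 0.4 kcal/mol, within the rule's 0.6 kcal/mol; the ranking is the same both times: the ethyl member lies lower at M06-2X/def2-TZVP and at ωB97M-V/def2-TZVP.

How often such an estimate holds was counted on some computed cases of the class; for further cases it may hold less often.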